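The bonds to be made and broken can all be read from the labelled drawing: `COC(=O)[CH:8]=[N+:4]=[N-:2].NC(=O)[CH:5]=[CH2:3]>>COC(=O)[C@H:8]1[N:4]=[N:2][C@@H:5](C(N)=O)[CH2:3]1`. The step drawn here, read from left to right, is a 1,3-dipolar cycloaddition of a diazo compound to an alkene. Two bonds have to be made: C8-C3 and N2-C5. None has to be broken outright. Instead, C8-N4 drops to a single bond and C3-C5 drops to a single bond.

Take the diazo compound, methyl diazoacetate, from the carbon end. Its carbon C8 carries one hydrogen and the methyl ester group, and it is double-bonded to N4. N4 has the formal positive charge, and N2, at the end of the chain, has the formal negative charge. The partner is acrylamide. C3 is the methylene end of its carbon-carbon double bond, with two hydrogens, and C5 is the other end, with one hydrogen and the primary amide group. The drawing pairs the ends in one way: C8 joins the methylene carbon C3, and the end nitrogen N2 joins C5, the carbon that bears the amide group.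

What is new in the product is a ring of five atoms, C8, N4, N2, C5 and C3, with one double bond in it, between N4 and N2. The formal charges are gone. C8 now bears the ester group and C5 the amide group, each with one hydrogen, and C3 is a ring methylene between them. The drawing gives C8 and C5 each a defined configuration, so the product stands as one stereoisomer.

Both barriers are electronic energies in the gas phase, counted from the separated molecules, on geometries from B3LYP-D3(BJ)/def2-SVP. At B3LYP-D3(BJ)/def2-SVP this step's barrier is 10.0 kcal/mol, at ωB97M-V/def2-TZVP 15.3 kcal/mol: a move by +5.3 kcal/mol. The class's own record, 633 steps computed alike: a median move of +4.0 kcal/mol, eight of ten from +3.2 kcal/mol to +5.8 kcal/mol: this step lies inside that span. What to allow for on a next step of this class computed alike: 1.8 kcal/mol around the barrier at B3LYP-D3(BJ)/def2-SVP with the class's median added, as in eight of ten or more of these steps. This step's own sum, 14.0 kcal/mol, misses its barrier at ωB97M-V/def2-TZVP by 1.3 kcal/mol: within the allowance.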